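B: How far apart do the reacting atoms stand at the transition state of this step?

A: Read the structures first. The reaction as drawn is `Cc1cc(NC(=O)Cn2cc(-c3ccc([CH:8]=[O:9])cc3)nn2)no1.c1ccc(N2N=C3CCCN3[C:1]2)cc1.CO>>Cc1cc(NC(=O)Cn2cc(-c3ccc([C@H:8]([O-:9])[c:1]4n5c(n[n+]4-c4ccccc4)CCC5)cc3)nn2)no1.CO`. The drawing shows an addition of an N-heterocyclic carbene to an aldehyde, with methanol beside the oxygen.

B: Which atoms react, and what sits on them?

A: C8 is the aldehyde carbon of the substrate, bonded to O9, a hydrogen and a benzene ring. C1 is the carbene carbon of the phenyltriazolylidene, bonded to two ring nitrogens, one of which bears the phenyl group.

B: What has to change between the two sides?

A: C8-C1 forms and C8-O9 drops to a single bond. In the product O9 carries a negative charge and the nitrogen bearing the phenyl group a positive one.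

B: And the methanol?

A: It stands on both sides of the arrow, and the drawing gives it no new bond.

B: So how long is C8-C1 in the transition structure?

A: The computed structure shows C8-C1 of length 1.97 Å at the transition state. Beside that stands C8-C1 measuring 1.53 Å at the path's product end.

B: And the bond orders there?

A: Wiberg bond orders stem from GFN2-xTB. The computation gives a bond order of 0.44 for C8-C1 in the transition structure beside a bond order of 1.50 for C8-O9.

B: How large is the barrier, and where does the step finish?

A: Barriers count from the path's first minimum, as gas-phase free energy (Grimme's treatment of low modes, 298 K, 1 atm); at the reactant end the molecules lie together as a single complex. A neural network potential named OrbMol v2 supplied both geometries and energies. The potential aims to copy ωB97M-V with def2-TZVPD. Each electronic energy holds a correction from a small network taught on like steps at the potential's target DFT level. This step has an activation barrier of 10.2 kcal/mol. It closes with a 2.8 kcal/mol reaction energy between the two end minima, where the products remain together as one complex. Just one starting conformer and arrangement of the partners was followed. A hydrogen bond that is not drawn joins a hydroxyl hydrogen of the methanol to O9 at all three points. The thermal terms stem from the potential without the correction.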